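All that is at hand at the start is the drawing, `COC(=O)[C:7]1=[CH:9][C@H:8]2C[C@@](C)(C(F)(F)F)[C@@H:2]1[O:1][C:4]2=O>>COC(=O)[C:7]1=[CH:2][C@](C)(C(F)(F)F)C[CH:8]=[CH:9]1.O=[C:4]=[O:1]`. At first sight the forecaster thought that the bridge of O1 and C4 would leave as carbon dioxide through one cyclic transition state. As drawn, from left to right, this step is a retro-Diels-Alder loss of carbon dioxide from the bicyclic adduct of a 2-pyrone and an alkene.

What can be read off with certainty? The two bonds that must break are C8-C4 and C2-O1, one at each bridgehead of the six-membered ring. C7-C9 is drawn double on the left, while C7-C2, C8-C9 and O1-C4 are drawn double on the right. C7 carries the ester group, and the ring carbon next to C2 carries the methyl and trifluoromethyl groups.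

What would have to be known to place the two lengths? The forecaster reasoned that C2-O1 was polar and that oxygen would carry the developing negative charge comfortably. It reasoned that cation-like character at C2 should be tolerable because C2 was allylic. The forecaster thought that C8-C4 would be a plain carbon-carbon bond helped by C8 being allylic too. It expected C4 to act as the electrophilic end while linearizing toward carbon dioxide.

What would fix the look of the transition state? The forecaster reasoned that both bonds would be substantially stretched while the diene would not yet be planar. It also expected the leaving fragment to be still bent, and it concluded that the transition state would be central.

And the height? The forecaster reasoned that the ester on C7 would slightly raise the cost by withdrawing density from the diene being formed. It thought that releasing a very stable small molecule and gaining a conjugated diene would hold that cost in check.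

Where, then, does each bond start, and where does it stand at the transition state? The path opens with C8-C4 at 1.53 Å at the reactant end of the path, and the transition state shows C8-C4 at 1.82 Å at the transition state. The forecast of 2.25 Å for C8-C4 came out 0.43 Å too long. On the oxygen side the path opens with C2-O1 at 1.45 Å at the reactant end of the path, and the transition state shows C2-O1 at 2.15 Å at the transition state. The forecast of 2.10 Å for C2-O1 came out 0.05 Å too short, which counts as a hit.

Lengths alone leave open how much of each bond remains, and a second measure is needed. The charges are IAO charges and the bond orders are of Wiberg's kind, in the IAO basis, at B3LYP-D3(BJ)/def2-SVP. The bond order of C2-O1 at the transition state, 0.29, is smaller than that of C8-C4, 0.55. Measured against the whole change from one end of the path to the other, C8-C4 stands at 41% of its change in bond order at the transition state, and C2-O1 stands at 69% of its change in bond order. On average the two breaking bonds stand at 55% of their change in bond order. The blind forecast that the transition state would be central holds: this is a central transition state.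

What of the bonds that stay? At the transition state the ring holds a bond order of 1.31 for C8-C9 at the transition state and a bond order of 1.40 for C7-C2, with a bond order of 1.36 for C9-C7 beside them. The bridge has a bond order of 1.51 for O1-C4.

Only the energies remain. Energies are given in electronic energy at ωB97M-V/def2-TZVP//B3LYP-D3(BJ)/def2-SVP in the gas phase, unless something else is named, and a barrier is counted from the reactant at its lowest located minimum. How does the step balance between its two sides? The calculation arrives at a reaction energy of -3.5 kcal/mol in electronic energy between the separate, relaxed molecules of the two sides at ωB97M-V/def2-TZVP//B3LYP-D3(BJ)/def2-SVP in the gas phase. And how high is the pass between them? The path crosses a 39.5 kcal/mol barrier in electronic energy above the reactant at its lowest located minimum at ωB97M-V/def2-TZVP//B3LYP-D3(BJ)/def2-SVP in the gas phase. The blind forecast of 33.0 kcal/mol for the barrier in electronic energy above the reactant at its lowest located minimum at ωB97M-V/def2-TZVP//B3LYP-D3(BJ)/def2-SVP in the gas phase came out 6.5 kcal/mol too low.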